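Which bonds have to be made and broken in `CO[C:1]1=[CH:6][CH:9]=[CH:2]C1.c1coc([CH:7]=[O:8])n1>>CO[C@@:1]12C[C@@H:2]([CH:9]=[CH:6]1)[C@@H:7](c1ncco1)[O:8]2`? Two bonds form, C2-C7 and C1-O8. C1 carries the methoxy group, and C7 carries the five-membered ring with oxygen and nitrogen, which is drawn alike on both sides. No bond is drawn as breaking outright. What gives way instead are double bonds: C7-O8 drops to a single bond, C2-C9 drops to a single bond, and C6-C1 drops to a single bond, while C9-C6 rises to a double bond. The product holds a new six-membered ring running through C1, O8, C7, C2, C9 and C6, and the unlabelled methylene carbon links C1 and C2 on both sides. As drawn, from left to right, this step is a hetero-Diels-Alder reaction of a diene with a heterodienophile.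

The saddle point and the minima on both sides were optimised at B3LYP-D3(BJ)/def2-SVP. At the saddle point the reacting atoms form a ring of six atoms, and the shape is endo. Two things are still open. How high does this saddle point lie? And does that height depend on the level at which the energy is taken?

A number needs its terms stated: energies are given in electronic energy at B3LYP-D3(BJ)/def2-SVP in the gas phase and a barrier is counted from the separated molecules, unless something else is named.

What does another basis set do to the barrier, with the functional kept? In electronic energy in the gas phase, the change from B3LYP-D3(BJ)/def2-SVP to B3LYP-D3(BJ)/def2-TZVP//B3LYP-D3(BJ)/def2-SVP raises the barrier, counted from the separated molecules, by 3.4 kcal/mol. What does another functional do, with the basis set kept? In electronic energy in the gas phase, the change from B3LYP-D3(BJ)/def2-SVP to ωB97X-D/def2-SVP//B3LYP-D3(BJ)/def2-SVP raises the barrier, counted from the separated molecules, by 1.4 kcal/mol. And what happens when functional and basis set are both exchanged? In electronic energy in the gas phase, the change from B3LYP-D3(BJ)/def2-SVP to ωB97X-D/6-311+G(d,p)//B3LYP-D3(BJ)/def2-SVP raises the barrier, counted from the separated molecules, by 2.9 kcal/mol.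

Those are differences, so the barriers themselves still have to be seen. The calculation gives a barrier of 8.4 kcal/mol in electronic energy above the separated molecules at B3LYP-D3(BJ)/def2-SVP in the gas phase. Next, in the same order, comes a barrier of 11.8 kcal/mol in electronic energy above the separated molecules at B3LYP-D3(BJ)/def2-TZVP//B3LYP-D3(BJ)/def2-SVP in the gas phase. Then stands a barrier of 9.8 kcal/mol in electronic energy above the separated molecules at ωB97X-D/def2-SVP//B3LYP-D3(BJ)/def2-SVP in the gas phase. Last comes a barrier of 11.3 kcal/mol in electronic energy above the separated molecules at ωB97X-D/6-311+G(d,p)//B3LYP-D3(BJ)/def2-SVP in the gas phase.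

One question remains: where does the product lie against the reactants? The level of the optimisation returns a reaction energy of -9.8 kcal/mol in electronic energy between the separate, relaxed molecules of the two sides at B3LYP-D3(BJ)/def2-SVP in the gas phase. Beside it stands a reaction energy of -3.8 kcal/mol in electronic energy between the separate, relaxed molecules of the two sides at B3LYP-D3(BJ)/def2-TZVP//B3LYP-D3(BJ)/def2-SVP in the gas phase. Then comes a reaction energy of -15.6 kcal/mol in electronic energy between the separate, relaxed molecules of the two sides at ωB97X-D/def2-SVP//B3LYP-D3(BJ)/def2-SVP in the gas phase. The remaining level returns a reaction energy of -11.7 kcal/mol in electronic energy between the separate, relaxed molecules of the two sides at ωB97X-D/6-311+G(d,p)//B3LYP-D3(BJ)/def2-SVP in the gas phase.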